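We begin at the whiteboard with the ring of six reacting atoms at the saddle point of this step, `CS[C:6](=[S:4])[O:2][C:8](C)(CC#N)[CH3:9]>>CS[C:6]([SH:4])=[O:2].C[C:8](CC#N)=[CH2:9]`. Going round that ring, we pass H9, S4, C6, O2, C8 and C9, and from C9 we come back to H9.

As drawn, from left to right, this step is a Chugaev elimination.

Reading the two sides of the drawing, we see that the H9-S4 bond forms, H9-C9 breaks and C8-O2 breaks. C9-C8 rises to a double bond, O2-C6 rises to a double bond, and C6-S4 drops to a single bond. One molecule goes in and two come out.

Our structures all come from one place: the saddle point and the minima on both sides are optimised at B3LYP-D3(BJ)/def2-SVP in gas phase, and each other level is a single point on those structures. So we have some questions for this one saddle point. What does each change of level do to the barrier? How high is the barrier at each level? And what does each level give for the energy between the two sides?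

Before any energy goes on the board, we fix how to read it: unless the sentence names something else, read every energy as electronic energy at B3LYP-D3(BJ)/def2-SVP in the gas phase and every barrier as measured from the reactant at its lowest located minimum.

We take the shifts ahead of the barriers, and we start with the two levels that share a basis set. Set against B3LYP-D3(BJ)/def2-SVP, B3LYP/6-31G(d)//B3LYP-D3(BJ)/def2-SVP moves the barrier, counted from the reactant at its lowest located minimum, by 0.1 kcal/mol: the two values count as about the same; both barriers are in electronic energy in the gas phase. Beside that entry we write the second of the pair: set against B3LYP-D3(BJ)/def2-SVP, M06-2X/6-31G(d)//B3LYP-D3(BJ)/def2-SVP raises the barrier, counted from the reactant at its lowest located minimum, by 9.9 kcal/mol; both barriers are in electronic energy in the gas phase. Now we turn to the level that keeps the basis set of the geometries: set against B3LYP-D3(BJ)/def2-SVP, ωB97X-D/def2-SVP//B3LYP-D3(BJ)/def2-SVP raises the barrier, counted from the reactant at its lowest located minimum, by 6.0 kcal/mol; both barriers are in electronic energy in the gas phase. That leaves one level on our list: set against B3LYP-D3(BJ)/def2-SVP, PBE0-D3(BJ)/def2-TZVP//B3LYP-D3(BJ)/def2-SVP raises the barrier, counted from the reactant at its lowest located minimum, by 1.3 kcal/mol; both barriers are in electronic energy in the gas phase.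

Now we write the barriers themselves, and the reference line is a barrier of 32.7 kcal/mol at B3LYP-D3(BJ)/def2-SVP in the gas phase, in electronic energy, above the reactant at its lowest located minimum. Under it goes a barrier of 32.6 kcal/mol at B3LYP/6-31G(d)//B3LYP-D3(BJ)/def2-SVP in the gas phase, in electronic energy, above the reactant at its lowest located minimum. The next line holds a barrier of 42.6 kcal/mol at M06-2X/6-31G(d)//B3LYP-D3(BJ)/def2-SVP in the gas phase, in electronic energy, above the reactant at its lowest located minimum. Then comes a barrier of 38.7 kcal/mol at ωB97X-D/def2-SVP//B3LYP-D3(BJ)/def2-SVP in the gas phase, in electronic energy, above the reactant at its lowest located minimum. We close this column with a barrier of 34.0 kcal/mol at PBE0-D3(BJ)/def2-TZVP//B3LYP-D3(BJ)/def2-SVP in the gas phase, in electronic energy, above the reactant at its lowest located minimum.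

One column is still open, for the reactant against the two products. Its reference line is a reaction energy of 15.5 kcal/mol at B3LYP-D3(BJ)/def2-SVP in the gas phase, in electronic energy, between the separate, relaxed molecules of the two sides. Under it goes a reaction energy of 10.7 kcal/mol at B3LYP/6-31G(d)//B3LYP-D3(BJ)/def2-SVP in the gas phase, in electronic energy, between the separate, relaxed molecules of the two sides. The next line holds a reaction energy of 21.5 kcal/mol at M06-2X/6-31G(d)//B3LYP-D3(BJ)/def2-SVP in the gas phase, in electronic energy, between the separate, relaxed molecules of the two sides. Then comes a reaction energy of 16.1 kcal/mol at ωB97X-D/def2-SVP//B3LYP-D3(BJ)/def2-SVP in the gas phase, in electronic energy, between the separate, relaxed molecules of the two sides. We close the board with a reaction energy of 14.2 kcal/mol at PBE0-D3(BJ)/def2-TZVP//B3LYP-D3(BJ)/def2-SVP in the gas phase, in electronic energy, between the separate, relaxed molecules of the two sides.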